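`CN(C)C(=O)[CH:6]=[N+:1]=[N-:3].C1COC([C:4]#[CH:5])O1`

C6 of `CN(C)C(=O)[CH:6]=[N+:1]=[N-:3]` carries one hydrogen and a dimethylamide group, attached through its carbonyl carbon, and it is bonded to N1, which is bonded to the terminal N3. In `[CH:5]#[C:4]C1OCCO1`, C4 of the triple bond bears a five-membered ring with two oxygen atoms, an acetal group, while C5 bears only a hydrogen.

Drawn whole, the step is `CN(C)C(=O)[CH:6]=[N+:1]=[N-:3].C1COC([C:4]#[CH:5])O1>>CN(C)C(=O)[C@@H:6]1[N:1]=[N:3][CH:5]=[C:4]1C1OCCO1`. The step drawn here, read from left to right, is a 1,3-dipolar cycloaddition of a diazo compound to an alkyne.

Which bonds change? Two bonds form, C6-C4 and N3-C5. C6-N1 drops to a single bond, and C4-C5 goes from triple to double as drawn. A new ring of five atoms closes, holding C6, C4, C5, N3 and N1.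

How high should the climb be? The forecaster reasoned that the dimethylamide group would withdraw electron density and make the dipole less reactive. It thought the acetal group too weakly withdrawing to activate the alkyne. The forecaster judged the pairing electronically mismatched. It also assumed the alkyne would be a more reluctant partner than an alkene.

How much energy should the step release? The forecaster reasoned that two new sigma bonds would replace one carbon-carbon pi bond and the diazo pi system. It expected the product ring to gain no special stabilisation. It concluded that the step would be exothermic.

The setting, unless another is named: electronic energy, ωB97M-V/def2-TZVP//B3LYP-D3(BJ)/def2-SVP, the gas phase, with a barrier measured from the complex of the two partners.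

What does the saddle point look like? The reacting atoms form a ring of five atoms there, and the structure is s-cis: the oxygen of the carbonyl group on C6 lies on the same side of its bond to C6 as the double bond C6-N1.

And its height? The calculation gives a 22.9 kcal/mol barrier in electronic energy above the complex of the two partners at ωB97M-V/def2-TZVP//B3LYP-D3(BJ)/def2-SVP in the gas phase. The blind forecast of 18.0 kcal/mol for the barrier in electronic energy above the complex of the two partners at ωB97M-V/def2-TZVP//B3LYP-D3(BJ)/def2-SVP in the gas phase was 4.9 kcal/mol too low.

What do other functionals and basis sets make of the same structures? One set of structures, the saddle point and the minima on both sides as optimised at B3LYP-D3(BJ)/def2-SVP, gives a barrier in electronic energy above the complex of the two partners in the gas phase of 20.0 kcal/mol at B3LYP-D3(BJ)/def2-SVP, 18.9 kcal/mol at PBE0-D3(BJ)/def2-SVP, 20.5 kcal/mol at PBE0-D3(BJ)/def2-TZVP, 25.0 kcal/mol at ωB97X-D/def2-TZVP and 22.9 kcal/mol at ωB97M-V/def2-TZVP.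

How far does each move from the level of the geometry itself? Going from B3LYP-D3(BJ)/def2-SVP to PBE0-D3(BJ)/def2-SVP//B3LYP-D3(BJ)/def2-SVP, in electronic energy in the gas phase, lowers the barrier, counted from the complex of the two partners, by 1.1 kcal/mol. Next, going from B3LYP-D3(BJ)/def2-SVP to PBE0-D3(BJ)/def2-TZVP//B3LYP-D3(BJ)/def2-SVP, in electronic energy in the gas phase, moves the barrier, counted from the complex of the two partners, by 0.5 kcal/mol: the two values count as about the same. Then, going from B3LYP-D3(BJ)/def2-SVP to ωB97X-D/def2-TZVP//B3LYP-D3(BJ)/def2-SVP, in electronic energy in the gas phase, raises the barrier, counted from the complex of the two partners, by 5.0 kcal/mol.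

What does a surrounding continuum do to the barrier? Going from the gas phase to a conductor-like polarizable continuum model of acetonitrile at B3LYP-D3(BJ)/def2-SVP, in electronic energy, moves the barrier, counted from the complex of the two partners, by 0.1 kcal/mol: the two values count as about the same, and going from the gas phase to the SMD (solvation model based on density) continuum model of acetonitrile at B3LYP-D3(BJ)/def2-SVP, in electronic energy, moves the barrier, counted from the complex of the two partners, by 0.2 kcal/mol: the two values count as about the same. Then, going from the gas phase to a conductor-like polarizable continuum model of toluene at B3LYP-D3(BJ)/def2-SVP, in electronic energy, moves the barrier, counted from the complex of the two partners, by 0.0 kcal/mol: the two values count as about the same, and going from the gas phase to the SMD (solvation model based on density) continuum model of toluene at B3LYP-D3(BJ)/def2-SVP, in electronic energy, moves the barrier, counted from the complex of the two partners, by 0.1 kcal/mol: the two values count as about the same.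

Where does the step lead? The path has a reaction energy that comes to -43.5 kcal/mol in electronic energy between the minima at the two ends of the path at B3LYP-D3(BJ)/def2-SVP in the gas phase. The step shows a reaction energy that comes to -46.4 kcal/mol in electronic energy between the minima at the two ends of the path at ωB97M-V/def2-TZVP//B3LYP-D3(BJ)/def2-SVP in the gas phase. The blind forecast of -42.0 kcal/mol for the reaction energy in electronic energy between the minima at the two ends of the path at ωB97M-V/def2-TZVP//B3LYP-D3(BJ)/def2-SVP in the gas phase was 4.4 kcal/mol too high.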